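Look at what sits around the reacting atoms in `CC(=O)[N:1]=[S@@:6](c1ccccc1F)[CH2:8][C:5](C)=[CH2:4]>>CC(=O)[N:1]([CH2:4][C:5](C)=[CH2:8])[S:6]c1ccccc1F`. The step drawn here, read from left to right, is a [2,3] rearrangement of an allyl sulfilimine to an N-allyl sulfenamide. Start with the nitrogen, N1: what does it carry? You find an acetyl group on one side and, on the other, a double bond to the sulfur, S6. Now go to S6. It is drawn with a defined configuration, and besides N1 it bears two groups: a phenyl ring with a fluorine on the ring carbon next to the one bonded to sulfur, and the methylene carbon C8. C8 leads on to C5, which bears a methyl group and is double-bonded to the terminal methylene carbon C4. Which bonds have to change? C8-S6 breaks, and the allyl unit is lost from sulfur at that end. C4-N1 forms, joining the nitrogen to the other end of the same unit. Inside the unit, C4-C5 drops to a single bond and C5-C8 rises to a double bond. The link between nitrogen and sulfur, drawn double on the left, is drawn single on the right. What does each atom bear in the product? N1 carries the acetyl group, S6 and the new methylene C4. S6 has two neighbours, N1 and the fluorinated ring. C8 is now the terminal methylene of the new double bond.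

Geometries from B3LYP-D3(BJ)/def2-SVP; on them electronic energies in the gas phase, barriers from the reactant at its lowest located minimum. At B3LYP/def2-SVP this step's barrier is 14.4 kcal/mol, at B3LYP-D3(BJ)/def2-SVP 13.1 kcal/mol: a move by -1.3 kcal/mol. The moves of 70 steps computed alike in its class have the median -2.0 kcal/mol; eight of ten moves range from -3.3 kcal/mol to -0.8 kcal/mol: this step lies inside that span. With the median of the class added, the barrier at B3LYP/def2-SVP met the one at B3LYP-D3(BJ)/def2-SVP within 1.3 kcal/mol in eight of ten or more of the counted steps; the same sum and allowance serve for a next step computed alike. By themselves this step's two barriers differ by 1.3 kcal/mol; the median puts the sum at 12.4 kcal/mol, a distance of 0.7 kcal/mol: within the allowance. This step is one of the 70 steps counted. B3LYP-D3(BJ)/def2-SVP puts this step's barrier too low: on the same geometries ωB97M-V/def2-TZVP gives 23.1 kcal/mol.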